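`O=Cc1ccc([C:5]#[N+:3][S-:9])cc1.CO[CH:2]=[CH2:4]`

Which bonds have to be made and which broken among C5, C4, S9 and C2? You read them off the step as drawn: `O=Cc1ccc([C:5]#[N+:3][S-:9])cc1.CO[CH:2]=[CH2:4]>>CO[C@@H:2]1[S:9][N:3]=[C:5](c2ccc(C=O)cc2)[CH2:4]1`. The step drawn here, read from left to right, is a 1,3-dipolar cycloaddition of a nitrile sulfide to an alkene.

What do you have on the left? One reactant, `O=Cc1ccc([C:5]#[N+:3][S-:9])cc1`, is a benzene ring with two groups opposite each other: an aldehyde group and a linear chain of three atoms. In that chain, C5 stands on the ring and is joined to N3 by a triple bond, N3 carries a formal plus charge, and S9, at the end, carries a formal minus charge. The other reactant, `[CH2:4]=[CH:2]OC`, is methyl vinyl ether: C2 bears the methoxy oxygen and one hydrogen, and C4 is the methylene end of the double bond C4-C2.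

And on the right? You find one molecule, `CO[C@H]1CC(c2ccc(C=O)cc2)=NS1`, with a five-membered ring that holds sulfur and nitrogen side by side and with no formal charge.

Which bonds are new? C5-C4 forms, and S9-C2 forms. Is any bond gone altogether? None is, as drawn. Instead, C5-N3 drops to a double bond, and C4-C2 drops to a single bond.

What sits at the reacting atoms now? C5 bears the benzene ring with its aldehyde group. C4 is a ring methylene. C2 bears the methoxy oxygen, one hydrogen, S9 and C4, and the product is drawn with one configuration at this centre.

The comparison is of electronic energies in the gas phase; the two levels differ in how the energy is computed, not in the structures: the geometries are those of B3LYP-D3(BJ)/def2-SVP; a reaction energy is the difference between the separate, relaxed molecules of the two sides. From M06-2X/def2-TZVP to ωB97M-V/def2-TZVP this step's reaction energy goes from -45.4 kcal/mol to -51.8 kcal/mol; that is a shift of -6.4 kcal/mol. In this class, with 792 steps counted, the shift has a median of -6.0 kcal/mol, eight of ten from -6.6 kcal/mol to -5.3 kcal/mol; this step is among those counted and lies inside that span. On a further step of the class, the class's rule gives that step's reaction energy at ωB97M-V/def2-TZVP as the one at M06-2X/def2-TZVP less 6.0 kcal/mol, with a margin of 0.7 kcal/mol, as far as that span reaches from the median; such a margin covers the move from one level to the other and says nothing of the error left at the second. Worked on this step, -45.4 kcal/mol less 6.0 kcal/mol makes -51.4 kcal/mol; at ωB97M-V/def2-TZVP the calculation gives -51.8 kcal/mol, a gap of 0.4 kcal/mol, inside the margin.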